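`C[O:8][C@:3](C)(N)[C@H:4](C)[OH:5]`

In the ring of four atoms at the saddle point, C3, O8, C4 and O5, which bonds change in the step `C[O:8][C@:3](C)(N)[C@H:4](C)[OH:5]>>C[O:8][C@H:4](C)[C@:3](C)(N)[OH:5]`, and how is its barrier corrected? Sorted by what happens to the bonds, this step stands with steps that start from one molecule, from two public data sets, recomputed at one level, in which likewise two carbon-oxygen bonds form and two carbon-oxygen bonds break. In the steps of one class the same bonds change and the same ones share an atom; the members have at most 9 non-hydrogen atoms. The reactant `C[O:8][C@:3](C)(N)[C@H:4](C)[OH:5]` is an open chain built on two bonded carbons, C3 and C4, each drawn as a stereocentre, and it is a neutral molecule with no formal charge on any atom. C3 carries the methoxy group through O8, a methyl group and an amino group, which gives it two heteroatoms, oxygen and nitrogen. C4 carries the hydroxyl group through O5, a methyl group and one hydrogen, which gives it a single heteroatom. Two bonds of the reactant are lost: C3-O8 breaks and C4-O5 breaks. Two bonds are new: C3-O5 forms and C4-O8 forms. Each oxygen exchanges its carbon for the neighbouring one. The product `C[O:8][C@H:4](C)[C@:3](C)(N)[OH:5]` is an isomer of the reactant in which C3 now bears the hydroxyl group beside its amino and methyl groups, and C4 now bears the methoxy group beside its methyl group and hydrogen. Measured from the minimum at the reactant end of the path, the two barriers share one level, B3LYP-D3(BJ)/def2-SVP, which also gave geometries and harmonic frequencies; the gas counts as ideal, 1 atm, 298.15 K; in this class one molecule passes through the saddle point. To reach a free energy of activation the electronic barrier is corrected for zero-point energy, for thermal enthalpy and, through minus the temperature times its change, for entropy. For this step the calculation gives 68.7 kcal/mol in electronic energy and 65.2 kcal/mol in free energy: its correction is -3.5 kcal/mol. By itself the entropy term is -0.5 kcal/mol: on one molecule's way to the saddle point, translation and nearly all rotation stay as they were. 127 steps counted for the class: a median correction of -3.5 kcal/mol, four in five between -4.9 kcal/mol and -2.6 kcal/mol; this step's correction lies inside that range. On a further step of the class take 3.5 kcal/mol off the electronic barrier and keep a margin of 1.4 kcal/mol: that held in at least four of five counted steps. 68.7 kcal/mol less 3.5 kcal/mol leaves 65.2 kcal/mol; computed: 65.2 kcal/mol; the gap, 0.0 kcal/mol, lies inside the margin.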